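`C/[C:9]([CH3:8])=[CH:7]/[N-:10][N+:3]#[C:5]c1ccccc1F`

The bond H8-C5 has to be made and the bond H8-C8 has to be broken in the step `C/[C:9]([CH3:8])=[CH:7]/[N-:10][N+:3]#[C:5]c1ccccc1F>>C[C:9](=[CH2:8])/[CH:7]=[N:10]\[N:3]=[CH:5]\c1ccccc1F`. On the left, H8 belongs to C8, a methyl carbon on C9. C9 carries another methyl group and is double-bonded to C7. C7 is bonded to N10, which bears the formal negative charge. N10 is bonded to N3, which bears the formal positive charge, and N3 is joined by a triple bond to C5. C5 carries a fluorophenyl ring, with the fluorine on the ring carbon next to the one bonded to C5. On the right, the former H8 stands on C5, and C8 is a methylene end. The drawn product carries no formal charges. Six atoms, C8, C9, C7, N10, N3 and C5, make up the chain that H8 crosses from one end to the other. In the drawing, C8-C9 rises to a double bond, C7-N10 rises to a double bond and C9-C7 drops to a single bond. N3-C5 is drawn triple on the left and double on the right. The step drawn here, read from left to right, is a [1,6] shift of hydrogen from a methyl group, cis to the dipole on the far carbon of the vinyl group, to the nitrile carbon of an N-vinyl nitrile imine, giving an azine. This shift is one of two rival steps of this nitrile imine, and this record does not show it to beat the other, ring closure to a 4H-pyrazole.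

The course of the step is read from the energy and from the two bonds to H8. The setting, unless another is named: electronic energy, B3LYP-D3(BJ)/def2-SVP, the gas phase, with a barrier measured from the minimum at the reactant end of the path. By bond order is meant the Wiberg bond order in the IAO basis. Along the path the bonds change in one stage. The atoms to watch on the path are H8, C5 and C8. The point at 23% of the stretch of the path in which the bonds change has an electronic energy at B3LYP-D3(BJ)/def2-SVP in the gas phase of 14.5 kcal/mol above the minimum at the reactant end of the path, with 1.79 Å for H8-C5 (bond order 0.10), 1.12 Å for H8-C8 (0.84). Where does the transition state lie? The transition state lies at 52% of the stretch of the path in which the bonds change. How high does it stand? The calculation gives a barrier of 21.7 kcal/mol in electronic energy above the minimum at the reactant end of the path at B3LYP-D3(BJ)/def2-SVP in the gas phase. Beside it stands a barrier of 22.2 kcal/mol in electronic energy above the minimum at the reactant end of the path at ωB97M-V/def2-TZVP//B3LYP-D3(BJ)/def2-SVP in the gas phase. What is the position of the two bonds to H8 at that saddle point? At the transition state the two forming and breaking bonds stand, on average, at 46% of their change in bond order; under 40% counts as early and over 60% as late, so it is central; the per cent of the stretch measures something else, the place on the way. At the transition state, H8-C8 and H8-C5 are about equally far along. What lengths and bond orders do H8-C5 and H8-C8 have at the transition state? The point at 52% of the stretch of the path in which the bonds change has an electronic energy at B3LYP-D3(BJ)/def2-SVP in the gas phase of 21.7 kcal/mol above the minimum at the reactant end of the path, with 1.38 Å for H8-C5 (bond order 0.42), 1.33 Å for H8-C8 (0.50).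

The path goes on past the saddle point, toward the azine. The bond to look at from here on is H8-C5. The point at 93% of the stretch of the path in which the bonds change has an electronic energy at B3LYP-D3(BJ)/def2-SVP in the gas phase of 6.5 kcal/mol above the minimum at the reactant end of the path, with 1.10 Å for H8-C5 (bond order 0.86), 1.95 Å for H8-C8 (0.05). From the point at 93% of that stretch the energy has 30.0 kcal/mol yet to fall to the minimum at the product end of the path. The step comes out with a -23.5 kcal/mol reaction energy in electronic energy between the minima at the two ends of the path at B3LYP-D3(BJ)/def2-SVP in the gas phase.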